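The 4-fluorophenyl member is drawn as `Fc1ccc([C:8]#[N+:5][O-:4])cc1.CC/[CH:2]=[CH:6]/C=O>>CC[C@@H:2]1[C:8](c2ccc(F)cc2)=[N:5][O:4][C@H:6]1C=O`, and the 3-nitrophenyl member as `O=[N+]([O-])c1cccc([C:8]#[N+:5][O-:4])c1.CC/[CH:2]=[CH:6]/C=O>>CC[C@H:2]1[C:8](c2cccc([N+](=O)[O-])c2)=[N:5][O:4][C@@H:6]1C=O`.

One class holds both reactions shown: taken from left to right as drawn, either one is a 1,3-dipolar cycloaddition of a nitrile oxide to an alkene.

The single change between the two structures is the aryl group on C8: a 4-fluorophenyl group in the 4-fluorophenyl member, a 3-nitrophenyl group in the 3-nitrophenyl member. The left-hand side of each reaction holds two molecules. One is the nitrile oxide, a linear chain in which C8 carries the aryl group and is triple-bonded to N5, and N5, with a formal positive charge, is bonded to O4, with a formal negative charge. The other, identical in both reactions, is an unsaturated aldehyde whose double bond C2-C6 has an ethyl group on C2 and the aldehyde group on C6.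

The right-hand side holds one molecule, with a five-membered ring of C2, C8, N5, O4 and C6. Two bonds form, C8-C2 and O4-C6. No link between two atoms is gone. C2-C6 drops to a single bond, and C8-N5, triple on the left, is drawn double on the right.

On both sides the aryl group is attached directly to C8, an atom whose bonds change. Within that aryl group, the fluorine stands para to the attachment and the nitro group meta to it. Neither substituent stands on or next to a changing atom; each lies further off.

For both members the reaction energy is taken between the separate, relaxed molecules of the two sides, right-hand side less left-hand side; reaction energies are ranked with their signs, the more negative being the lower, and not ranked at 1.0 kcal/mol or less apart; only the level changes; the reaction energies stay electronic and in the gas phase; the structures of reactants and products were optimised once, at B3LYP-D3(BJ)/def2-SVP, and both levels use them.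

For the reaction energy at M06-2X/def2-TZVP the calculation returns -41.4 kcal/mol for the 4-fluorophenyl member and -42.6 kcal/mol for the 3-nitrophenyl member: the 3-nitrophenyl member is lower in reaction energy by 1.2 kcal/mol.

At ωB97M-V/def2-TZVP the 4-fluorophenyl member shows a reaction energy of -46.0 kcal/mol, the 3-nitrophenyl member one of -47.3 kcal/mol, so that the 3-nitrophenyl member lies 1.3 kcal/mol lower.

Run the 3-nitrophenyl member's reaction forwards and the 4-fluorophenyl member's backwards, on paper: the energy of that exchange is the 3-nitrophenyl member's reaction energy less the 4-fluorophenyl member's.

On going from M06-2X/def2-TZVP to ωB97M-V/def2-TZVP the reaction energy of the 4-fluorophenyl member shifts by -4.6 kcal/mol, the one of the 3-nitrophenyl member by -4.7 kcal/mol: the difference goes from -1.2 kcal/mol to -1.3 kcal/mol, a change of 0.1 kcal/mol.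

For 935 counted pairs from 1,017 reactions of the class, the median shift of a reaction energy is 4.2 kcal/mol in size, the median change of a difference 0.3 kcal/mol; eight in ten differences change by 0.6 kcal/mol or less; ranking is possible at M06-2X/def2-TZVP for 644 pairs: at ωB97M-V/def2-TZVP the ranking comes out the same in 606, opposite in none, too close to call in 38; this pair was itself counted for the class.

If a further pair from the class is to be judged, no correction is applied: the difference at M06-2X/def2-TZVP is taken over at ωB97M-V/def2-TZVP, and eight times out of ten that misses by 0.6 kcal/mol or less; of the 644 ranked pairs the ranking survives in 606; for a single reaction energy the median shift is 4.2 kcal/mol: at least twice a difference's 0.3 kcal/mol; what is measured is the change of level, not the error of either level.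

This pair: a change of 0.1 kcal/mol in the difference, within the 0.6 kcal/mol that covers eight pairs in ten; the 3-nitrophenyl member stays the lower member, at M06-2X/def2-TZVP and at ωB97M-V/def2-TZVP.

How often such an estimate holds was counted on some computed cases of the class; for further cases it may hold less often.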